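`C=C[C:1]#[N+:5][O-:9].C[C:2]1=[CH:4]CCCC1=O`

The bonds of this step change in a ring of five atoms at the saddle point, C1, N5, O9, C4 and C2, and the reaction is `C=C[C:1]#[N+:5][O-:9].C[C:2]1=[CH:4]CCCC1=O>>C=C[C:1]1=[N:5][O:9][C@H:4]2CCCC(=O)[C@@:2]12C`.

What do the two partners bring to that ring? One partner is a nitrile oxide, `C=C[C:1]#[N+:5][O-:9]`. C1 carries a vinyl group and is triple-bonded to N5, N5 bears a positive formal charge, and O9 bears a negative one. This molecule gives three atoms. The other partner, `C[C:2]1=[CH:4]CCCC1=O`, is a six-membered ring ketone. C2 and C4 are its two alkene carbons: C2 carries a methyl group and is bonded to the carbonyl carbon, and C4 carries one hydrogen. This molecule gives two atoms.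

Which atom meets which? The labels in the product answer that. C1-C2 forms, joining the carbon end of the nitrile oxide to the methyl-bearing alkene carbon. O9-C4 forms, joining the oxygen end to the alkene carbon with the hydrogen. Two bonds form.

What becomes of the bonds already there? C1-N5 drops to a double bond, and C2-C4 drops to a single bond. N5-O9 is drawn as a single bond on both sides of the arrow, and the formal charges on N5 and O9 are gone in the product.

What stands at the end? The product has two rings that share C2 and C4: the six-membered ring of the ketone and a second ring through C1, N5, O9, C4 and C2. C2 has four carbon neighbours: the methyl carbon, the carbonyl carbon, C1 and C4. C4 has O9, C2, a ring methylene carbon and its hydrogen. Both are stereocentres as drawn. The vinyl group stays on C1, and the ketone stays next to C2.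

No structure was relaxed in a solvent: each number there rests on single points at the gas-phase geometries and is set against the gas phase; energies are electronic, at B3LYP-D3(BJ)/def2-SVP, the barrier counted from the complex of the two partners; 0.5 kcal/mol or less counts as about the same. For this step the calculation finds a barrier of 16.6 kcal/mol in the gas phase.

With the conductor-like model, acetonitrile lowers the barrier by 0.1 kcal/mol; toluene leaves it unchanged to the tenth of a kcal/mol: both count as about the same as in the gas phase. With SMD, acetonitrile raises the barrier by 0.1 kcal/mol; toluene raises it by 0.5 kcal/mol: both count as about the same as in the gas phase. Which of the two continuum models is used, the conductor-like one or SMD, moves the barrier by no more than 0.5 kcal/mol for either solvent.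

Charges are IAO charges. The labelled atoms are C1, N5 and O9 of the nitrile oxide and C2 and C4 of the alkene, and at them C1-C2 and O9-C4 form, C1-N5 drops to a double bond, C2-C4 drops to a single bond, and N5-O9 stands as a single bond as drawn. The labelled atoms bear 0.15 e less charge, whatever its sign, at the transition state than at the reactant end of the path. Of every 100 steps computed alike whose labelled atoms bear over 0.10 e less charge, signs aside, at the transition state, acetonitrile in the conductor-like model lowers the barrier in 31, leaves it about the same in 35 and raises it in 34: this step is one of the 35 with about the same barrier; in SMD acetonitrile leaves this step's barrier about the same.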